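`C[C:6](O)=[C:1](C)C.N[CH:4]=[O:9]`

The ring I start from holds four atoms at the saddle point, C6, C4, O9 and C1, and the step is `C[C:6](O)=[C:1](C)C.N[CH:4]=[O:9]>>C[C:6]1(O)[CH:4](N)[O:9][C:1]1(C)C`. Now the partners. In `C[C:1](C)=[C:6](C)O`, C6 carries a hydroxyl group and a methyl group, C1 carries two methyl groups, and the two carbons share a double bond. In `N[CH:4]=[O:9]`, C4 carries an amino group and a hydrogen and has a double bond to O9. Two bonds have to form. C6-C4 is a new bond. C1-O9 is a new bond. C6-C1 drops to a single bond, and C4-O9 drops to a single bond. I read all of that in `C[C:1]1(C)[O:9][CH:4](N)[C:6]1(C)O`, where the hydroxyl group stays on C6 and the amino group stays on C4.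

Now the structures of the calculation. The saddle point and the minima on both sides were optimised at B3LYP-D3(BJ)/def2-SVP. Every other level here is a single point on those structures. Two questions stand open. How high is the barrier at the geometry's own level? What do the other levels give, and what is the shift against it?

Energies are given in electronic energy at B3LYP-D3(BJ)/def2-SVP in the gas phase, unless something else is named, and a barrier is counted from the separated molecules. For this step the calculation finds a barrier in electronic energy above the separated molecules at B3LYP-D3(BJ)/def2-SVP in the gas phase that comes to 53.1 kcal/mol.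

I keep the structures and change the level. The next single point brings a barrier in electronic energy above the separated molecules at B3LYP/def2-SVP//B3LYP-D3(BJ)/def2-SVP in the gas phase that comes to 60.0 kcal/mol. In electronic energy in the gas phase, the change from B3LYP-D3(BJ)/def2-SVP to B3LYP/def2-SVP//B3LYP-D3(BJ)/def2-SVP raises the barrier, counted from the separated molecules, by 6.9 kcal/mol.

One single point remains. I note a barrier in electronic energy above the separated molecules at M06-2X/def2-TZVP//B3LYP-D3(BJ)/def2-SVP in the gas phase that comes to 56.4 kcal/mol. In electronic energy in the gas phase, the change from B3LYP-D3(BJ)/def2-SVP to M06-2X/def2-TZVP//B3LYP-D3(BJ)/def2-SVP raises the barrier, counted from the separated molecules, by 3.3 kcal/mol.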